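Start with the drawing, and keep your eye on what sits at the reacting atoms: `O=C(C(F)(F)F)[C:1]#[N+:2][S-:3].C[C:5](C)=[N:6]CC#N>>C[C:5]1(C)[C:1](C(=O)C(F)(F)F)=[N:2][S:3][N:6]1CC#N`. What do you see on the left? C1 carries a carbonyl group, and that carbonyl bears a trifluoromethyl group. C1 is also triply bonded to N2, and N2 is bonded to S3; the drawing puts a formal plus charge on N2 and a formal minus charge on S3. The other molecule is an imine, with a double bond between C5 and N6. C5 carries two methyl groups, and N6 carries a methylene group that bears a cyano group.

The step drawn here, read from left to right, is a 1,3-dipolar cycloaddition of a nitrile sulfide to an imine. This way round is one of two ways in which these two partners could add; calculation alone does not settle which way such partners take in an experiment.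

What stands on the right? You find one molecule, and it contains a five-membered ring of two carbons, two nitrogens and one sulfur. Which bonds are new? There are two: C1-C5 forms between the two carbons, and S3-N6 forms between sulfur and nitrogen. Which bonds are gone? As drawn, no pair of bonded atoms comes apart, but C1-N2 drops to a double bond and C5-N6 drops to a single bond. What happens to the formal charges? N2 and S3 carry none in the product. And the neighbours of the imine atoms? C5 is now bonded to C1, N6 and its two methyl groups, while N6 is bonded to C5, S3 and its methylene group.

A reaction energy is the difference between the separate, relaxed molecules of the two sides; the two levels differ in how the energy is computed, not in the structures: the geometries are those of B3LYP-D3(BJ)/def2-SVP; electronic energies in the gas phase are used throughout. This step's reaction energy reads -31.8 kcal/mol at B3LYP-D3(BJ)/def2-SVP and -42.4 kcal/mol at ωB97M-V/def2-TZVP, a shift of -10.6 kcal/mol. Among the 69 steps counted for this class, the same change of level shifts the reaction energy by -5.4 kcal/mol in the median, by -6.8 kcal/mol to -4.4 kcal/mol in eight of ten; not among those counted, this step lies under that span. For a further step in this class, take 5.4 kcal/mol off the value at B3LYP-D3(BJ)/def2-SVP, and the result estimates that step's reaction energy at ωB97M-V/def2-TZVP; 1.4 kcal/mol is the margin (how far that span reaches from its median); what the margin covers is the shift's spread among the counted steps, not the error of either level. For this step the rule yields -31.8 kcal/mol less 5.4 kcal/mol, that is -37.2 kcal/mol; at ωB97M-V/def2-TZVP the calculation gives -42.4 kcal/mol; the two values lie 5.2 kcal/mol apart, outside the margin.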